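`[CH:7]#[N+:6][O-:3].CCN(C)[C:4]#[N:5]>>CCN(C)[c:4]1[o:3][n:6][cH:7][n:5]1`

`C=C[C:7]#[N+:6][O-:3].CCN(C)[C:4]#[N:5]>>C=C[c:7]1[n:6][o:3][c:4](N(C)CC)[n:5]1`

Read from left to right, both reactions drawn here are of one class: each is a 1,3-dipolar cycloaddition of a nitrile oxide to a cyano group.

One group separates the two reactions: the hydrogen member has a hydrogen on C7 of the nitrile oxide, and the vinyl member has a vinyl group on that same atom. C7 is itself a reacting atom, the carbon end of the nitrile oxide, and it gains a bond, so the changed group sits directly on an atom that gains a bond. The nitrile oxide is a chain of three atoms, C7, N6 and O3, drawn with a positive charge on N6 and a negative charge on O3. Its partner is the same molecule in both members: a cyano group, C4 triple-bonded to N5, with C4 attached to an amine nitrogen that bears one ethyl and one methyl group. Two bonds form in both members, C7-N5 and O3-C4. Neither reaction breaks a bond outright: C7-N6 and N5-C4, triple bonds in the starting materials, remain as bonds of the new ring. Each product is an oxadiazole, a five-membered ring running O3, N6, C7, N5, C4 and back to O3. C4 keeps the amine nitrogen, and C7 keeps its hydrogen or its vinyl group, whose carbon-carbon double bond stays as drawn.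

A barrier means, for both members, the height above the separated molecules; all barriers here come from one level, B3LYP-D3(BJ)/def2-SVP, in the gas phase; at 1.0 kcal/mol or less a gap counts as too close to call; each structure is optimised at B3LYP-D3(BJ)/def2-SVP, and the harmonic frequencies are computed on it at the same level; the free energies are for 298.15 K, each molecule taken as an ideal gas at 1 atm; from two separated molecules a barrier in free energy also counts the free motion that is lost when the two move as one at the saddle point, which the electronic energy leaves out.

In electronic energy the barrier is 9.5 kcal/mol for the hydrogen member and 6.0 kcal/mol for the vinyl member; between the two lies a gap of 3.5 kcal/mol, the vinyl member being the lower.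

The barriers in free energy are 21.4 kcal/mol for the hydrogen member and 19.3 kcal/mol for the vinyl member: the two lie 2.1 kcal/mol apart, and the vinyl member has the lower barrier.

The hydrogen member's barrier moves by +11.9 kcal/mol from electronic energy to free energy, the vinyl member's by +13.3 kcal/mol; the vinyl member's barrier less the hydrogen member's makes a gap of -3.5 kcal/mol before the change and of -2.1 kcal/mol after, a move of 1.4 kcal/mol.

Taking the counted pairs of the class together, 60 pairs of 45 reactions, the sizes of the moves have these medians: 12.4 kcal/mol for a barrier, 0.7 kcal/mol for a gap; for eight of ten gaps the move is 1.2 kcal/mol or less; where the gap is called in electronic energy, in 44 pairs, the order holds in free energy in 36, turns in none and is too close to call in 8; the count takes in this pair too.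

For a further pair of this class, the gap in free energy is estimated as the gap in electronic energy, plus or minus 1.2 kcal/mol in eight cases of ten; against a gap's 0.7 kcal/mol, a barrier's own median move is 12.4 kcal/mol: twice as much or more; these numbers are on the change of the kind of energy alone, not on how true the harmonic treatment is.

Here the gap moves by 1.4 kcal/mol, which is beyond the allowance of 1.2 kcal/mol; and the order stands: the lower barrier is the vinyl member's in electronic energy and in free energy.

How often such an estimate holds was counted on some computed cases of the class; for further cases it may hold less often.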